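`CC[N+:9](=[CH2:5])[O-:3].CO[C:4]#[CH:2]>>CC[N:9]1[CH2:5][CH:2]=[C:4](OC)[O:3]1`

`c1ccc([N+:9](=[CH2:5])[O-:3])cc1.CO[C:4]#[CH:2]>>CO[C:4]1=[CH:2][CH2:5][N:9](c2ccccc2)[O:3]1`

One class holds both reactions shown: taken from left to right as drawn, either one is a 1,3-dipolar cycloaddition of a nitrone to an alkyne.

In the ethyl member and the phenyl member alike, the left-hand side pairs a nitrone with one alkyne. The nitrone has a methylene carbon, C5, doubly bonded to N9, which carries a formal positive charge, and O3, singly bonded to N9, carries a formal negative charge. The alkyne has a terminal carbon, C2, triply bonded to C4, and C4 bears a methoxy group. The right-hand side of each reaction is one neutral molecule with a five-membered ring that runs from N9 through C5, C2, C4 and O3 back to N9. Two bonds are new on the right-hand side: C5-C2 and O3-C4. No link between two atoms is gone. C5-N9 drops to a single bond, C2-C4 is a double bond on the right-hand side, and both formal charges are gone. The one group that changes from member to member is the substituent on N9: an ethyl group in the ethyl member, a phenyl group in the phenyl member. On the left-hand side it sits on the charged nitrogen of the nitrone, on the right-hand side on the ring nitrogen. On both sides, then, it stands directly on an atom whose bonds change, with C5 and O3 as that atom's neighbours.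

Reaction energies are ranked with their signs, the more negative being the lower, and not ranked at 1.0 kcal/mol or less apart; the four numbers rest on the structures optimised in the gas phase; right-hand side less left-hand side, taken between the separate, relaxed molecules of the two sides: that is either member's reaction energy; only the medium changes; the reaction energies stay electronic and at B3LYP-D3(BJ)/def2-SVP.

The reaction energies in the gas phase are -59.2 kcal/mol (the ethyl member) and -64.3 kcal/mol (the phenyl member): the phenyl member is lower in reaction energy by 5.1 kcal/mol.

Taken in a conductor-like polarizable continuum model of acetonitrile, the reaction energy is -54.4 kcal/mol in the ethyl member's case and -59.5 kcal/mol in the phenyl member's: the phenyl member is lower in reaction energy by 5.1 kcal/mol.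

Subtracting the ethyl member's reaction energy from the phenyl member's gives the energy of a formal exchange: the phenyl member's reaction forwards, the ethyl member's backwards.

On going from the gas phase to the conductor-like model of acetonitrile the reaction energy of the ethyl member shifts by +4.8 kcal/mol, the one of the phenyl member by +4.8 kcal/mol; the difference is -5.1 kcal/mol both times: unchanged to the tenth.

In this class, where 301 pairs of 307 reactions are counted, a reaction energy shifts by 5.4 kcal/mol in the median, a difference by 0.4 kcal/mol (sizes only); eight in ten differences change by 1.0 kcal/mol at most; of 193 pairs with a lower member in the gas phase, that member is still the lower in the conductor-like model of acetonitrile in 174, the other one in none, and the call is too close in 19; that count includes this pair.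

If the pair is a new one of this class, no correction is applied: the difference in the gas phase is taken over in the conductor-like model of acetonitrile, and eight times out of ten that misses by 1.0 kcal/mol or less; in 174 of the 193 ranked pairs the lower member stays the same; the 0.4 kcal/mol of a difference compares with 5.4 kcal/mol for a reaction energy on its own: at least double; the counts compare one setting with the other and give no verdict on the continuum model.

In this pair the difference is the same to the tenth at both settings, within the rule's 1.0 kcal/mol; the phenyl member stays the lower member, in the gas phase and in the conductor-like model of acetonitrile.

How often such an estimate holds was counted on some computed cases of the class; for further cases it may hold less often.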